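Student: Which bonds change in this step, and what margin do I keep on a further step of the same class?

Tutor: Read the groups off the drawing first: `CC(C)(C(F)(F)F)[C:4]#[CH:7].C[S:9][OH:3]>>CC(C)(C(F)(F)F)/[CH:4]=[CH:7]/[S@:9](C)=[O:3]`. In the alkyne `[CH:7]#[C:4]C(C)(C)C(F)(F)F`, C7 is the terminal carbon and bears one hydrogen, while C4 is bonded to a quaternary carbon that carries two methyl groups and a trifluoromethyl group. In the sulfenic acid `C[S:9][OH:3]`, S9 carries a methyl group and O3, and O3 carries H3. The step drawn here, read from left to right, is a syn addition of a sulfenic acid to an alkyne over five centres, giving the vinyl sulfoxide. The five centres are C4, C7, S9, O3 and H3. Two bonds form and one breaks. C4-H3 forms and O3-H3 breaks, which moves H3 from O3 to C4. C7-S9 forms at the terminal carbon. C4-C7, a triple bond in the alkyne, is drawn as a double bond in the product. In `C[S@:9](=[O:3])/[CH:7]=[CH:4]/C(C)(C)C(F)(F)F`, C4 bears the former H3 and the quaternary carbon, C7 bears S9 and its own hydrogen, and S9 bears the methyl group and a doubly bonded O3. The quaternary carbon and S9 stand trans across the new double bond as drawn, and S9 is drawn as a stereocentre. The two barriers told here count from the separated molecules; in this class two molecules meet at the saddle point; all at B3LYP-D3(BJ)/def2-SVP, geometries and harmonic frequencies too, as ideal gases at 298.15 K and 1 atm each. To the electronic barrier are added the changes in zero-point energy and thermal enthalpy and the entropy term, which is minus the temperature times the change in entropy. On this step a correction of +10.7 kcal/mol links the electronic barrier, 7.3 kcal/mol, to the barrier in free energy, 18.0 kcal/mol. Taken alone the entropy term amounts to +12.5 kcal/mol; joining two freely moving molecules into one unit at the saddle point trades translation and rotation for vibration. 338 steps counted for the class: a median correction of +10.7 kcal/mol, four in five between +9.4 kcal/mol and +12.2 kcal/mol; this step's correction lies inside that range. The class's lesson for a further step: electronic barrier plus 10.7 kcal/mol for the barrier in free energy; a margin of 1.5 kcal/mol covered at least four in five counted steps. On this step the rule predicts 18.0 kcal/mol, the calculation finds 18.0 kcal/mol, 0.0 kcal/mol away, inside the margin.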